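Let us put the two structures on the board, `C[O:7][CH2:4]CN[CH:5]=[O:6]` on the left and `C[O:7][C@H:5]1NC[CH2:4][O:6]1` on the right, and begin where the forecaster began. The forecaster pictured one oxygen handed between two carbons while a ring closes, all within one four-centre arrangement. Before we retell the rest, we read the drawings ourselves. In the reactant O7 carries a methyl group and is bonded to the methylene carbon C4. In the product it sits on C5. So O7-C4 breaks and O7-C5 forms. The formyl oxygen O6 becomes a ring atom, so C4-O6 forms, and a ring of five atoms results. C5-O6 drops to a single bond. The reacting atoms O7, C4, O6 and C5 make a ring of four at the saddle point.

Now the reasoning toward numbers. The forecaster thought that the nitrogen lone pair would feed density into C5 and ease the loss of the double bond. Against that, the forecaster judged the methoxy group a poor leaving group, and it reasoned that charge separation would build with nothing around to stabilise it. From these two sides the forecaster concluded that the barrier should be high for a process of this kind. On geometry, the forecaster expected both forming bonds to be partial and alike in length at the transition state. It reasoned that C4-O6 should be the somewhat shorter one, since it thought the attack on C4 was the driving displacement. It reasoned that O7-C5 should be the somewhat longer one, since it pictured C5 as still largely trigonal. The forecaster argued that bonds made and bonds lost would roughly balance, so it expected a central transition state.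

We turn to the calculation.

The data set of Grambow, Pattanaik and Green gives the saddle point and the energies at ωB97X-D3/def2-TZVP: electronic energies in the gas phase, each side as the set optimised it. Ours, at B3LYP-D3(BJ)/def2-SVP on the set's geometries, are the bond orders (Wiberg, IAO basis), the IAO charges and any energy named at that level. The set checked that the motion of the imaginary mode fits the bonds that change, and it reports no path followed down from the saddle point.

We look at the geometry of the four-membered arrangement, where the calculation gives O7-C5 at 1.53 Å and C4-O6 at 2.23 Å and O7-C4 at 2.09 Å at the transition state. For scale, the calculation gives O7-C4 measuring 1.41 Å in the reactant. On the other side of the board it gives O7-C5 measuring 1.40 Å in the product and C4-O6 measuring 1.42 Å. Between the two forming bonds, the bond order of O7-C5 at the transition state, 0.71, is larger than that of C4-O6, 0.36. In shares of change, O7-C5 stands at 75% of its change in bond order at the transition state, and C4-O6 stands at 37% of its change in bond order. For the breaking bond, O7-C4 stands at 63% of its change in bond order. The carbonyl is next, and the calculation gives C5-O6 with a bond order of 1.26. What about the charge separation? On O6 the calculation gives a charge of -0.48 e on O6 in the reactant and a charge of -0.58 e on O6 at the transition state. On C5 it gives a charge of 0.30 e on C5 in the reactant and a charge of 0.36 e on C5 at the transition state.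

Now the energies. The calculation gives a barrier above the reactant that comes to 90.8 kcal/mol. Between the two sides it gives a reaction energy of 11.3 kcal/mol. For the way back we have a 79.6 kcal/mol reverse barrier above the product.

We go through the items one by one. On the bond from the methoxy oxygen to the formyl carbon: the blind forecast of 2.05 Å for O7-C5 at the transition state came out 0.52 Å too long. On the ring-closing bond: the forecast of 1.98 Å for C4-O6 came out 0.25 Å too short. Averaged over the bonds, the three forming and breaking bonds have made 58% of their change in bond order on average. On the position of the transition state: the blind forecast that the transition state would be central holds: the transition state is central. On the height: the blind forecast of 56.0 kcal/mol for the barrier came out 34.8 kcal/mol too low.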